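Bonds to make and break, in `CC[N+:2](=[CH2:4])[O-:3].C[N:8]=[CH2:5]>>CC[N:2]1[CH2:4][N:8](C)[CH2:5][O:3]1`. As drawn, from left to right, this step is a 1,3-dipolar cycloaddition of a nitrone to an imine. Two bonds have to be made: C4-N8 and O3-C5. Nothing is marked as breaking outright. C4-N2 drops to a single bond, and N8-C5 drops to a single bond. N2-O3 is drawn as a single bond on both sides of the arrow.

Now the nitrone, `[CH2:4]=[N+:2]([O-:3])CC`. N2 carries the formal plus charge and three substituents: an ethyl group, O3, and the methylene carbon C4, to which it is double-bonded. O3 is a terminal oxygen with the formal minus charge, bonded to N2 alone. C4 bears two hydrogens and nothing else. The atoms that react here are C4, N2 and O3, in a chain with the ethyl group on the middle atom.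

The imine, `[CH2:5]=[N:8]C`, is neutral, with three heavy atoms. N8 bears a methyl group and is double-bonded to the methylene carbon C5, which bears two hydrogens. Its reacting atoms are N8 and C5.

The pairing runs crosswise: the nitrone's carbon C4 goes to the imine's nitrogen N8, and the nitrone's oxygen O3 goes to the imine's carbon C5. Both reacting carbons are plain methylene groups; the only substituents in the step are the ethyl group on N2 and the methyl group on N8.

The product, `CC[N:2]1[CH2:4][N:8](C)[CH2:5][O:3]1`, is neutral, and what is new in it is a saturated five-membered ring of O3, N2, C4, N8 and C5. C4 now bears N2 and N8, C5 bears N8 and O3, and O3 bears N2 and C5.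

Geometries from B3LYP-D3(BJ)/def2-SVP; on them electronic energies in the gas phase, barriers from the separated molecules. The transition state computed for this step is the exo one; the endo one lies lower in energy. 10.6 kcal/mol at B3LYP-D3(BJ)/def2-SVP, 14.4 kcal/mol at B3LYP-D3(BJ)/def2-TZVP: this step's barrier moves by +3.8 kcal/mol between the two. Of its class 47 steps are computed alike: for them that move has a median of +5.0 kcal/mol, and eight of ten lie between +4.0 kcal/mol and +6.0 kcal/mol: this step lies under the lower end of that span. What to allow for on a next step of this class computed alike: 1.0 kcal/mol around the barrier at B3LYP-D3(BJ)/def2-SVP with the class's median added, as in eight of ten or more of these steps. On this step itself 10.6 kcal/mol with the median added gives 15.6 kcal/mol, 1.2 kcal/mol from the 14.4 kcal/mol at B3LYP-D3(BJ)/def2-TZVP: outside that allowance; taken as it is, the barrier at B3LYP-D3(BJ)/def2-SVP misses that at B3LYP-D3(BJ)/def2-TZVP by 3.8 kcal/mol; this step is itself among the 47 steps counted.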